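`O=C[C@H]1C[C@H:4]1[C:9]#[N:5]`

A cyano group stands on C4, a carbon of a three-membered ring, and a formyl group stands on the ring carbon next to it, in the step drawn as `O=C[C@H]1C[C@H:4]1[C:9]#[N:5]>>O=C[C@H]1C[C@H:4]1[N+:5]#[C-:9]`. The steps classed with this one are steps that start from one molecule, taken from two public data sets and computed anew; they share one pattern of bonds with it: a carbon-nitrogen bond forms and a carbon-carbon bond breaks. Membership goes by the changing bonds and by which of them share an atom, not by what else the molecule bears; the largest member has 10 non-hydrogen atoms.

The reactant is a cyclopropane that carries these two groups on neighbouring ring carbons, and its third ring carbon is a methylene. C4 bears one hydrogen and is joined to that methylene, to the ring carbon with the formyl group and to C9. The formyl carbon bears one hydrogen and a double bond to oxygen, and it lies two bonds away from C4. C9, the carbon of the cyano group, carries no hydrogen; it is joined to C4 by a single bond and to N5 by a triple bond. N5 is terminal and has C9 as its sole neighbour. The reactant has no formal charges, and both substituted ring carbons are drawn as stereocentres. Between the two structures, C4-C9 breaks and the new bond C4-N5 forms; the atoms of the molecule are the same on both sides, and the product is an isomer of the reactant. That product is an isocyanide: C4 now bears N5 in the place of C9, N5 carries a formal positive charge and is joined to C4 and to C9, and C9, with a formal negative charge, is terminal and bonded to N5 alone.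

In this class one molecule passes through the saddle point; level, geometries and harmonic frequencies: B3LYP-D3(BJ)/def2-SVP; an ideal gas, 298.15 K, 1 atm; barriers count from the minimum at the reactant end of the path. To reach a free energy of activation the electronic barrier is corrected for zero-point energy, for thermal enthalpy and, through minus the temperature times its change, for entropy. For this step the calculation gives 65.7 kcal/mol in electronic energy and 63.8 kcal/mol in free energy: its correction is -1.9 kcal/mol. Four in five of 250 counted steps of the class show a correction from -3.3 kcal/mol to -1.3 kcal/mol, median -2.0 kcal/mol; this step's correction lies inside that range. With 2.0 kcal/mol taken off, the electronic barrier met the barrier in free energy within 1.3 kcal/mol in at least four of five counted steps; the same serves for a further step of the class. The rule's answer for this step is 63.7 kcal/mol, the calculated barrier 63.8 kcal/mol; they part by 0.1 kcal/mol: inside the margin.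

How often such an estimate holds was counted on some computed cases of the class; for further cases it may hold less often.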